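`Fc1ccc([C:6]#[N+:8][CH2-:2])cc1.C[C:4]#[C:5]c1ccoc1`

You asked: what happens to the barrier of this ring closure when the group on C6 changes, and which other quantity changes along with it?

Let us begin with one member as drawn, the 4-fluorophenyl one: `Fc1ccc([C:6]#[N+:8][CH2-:2])cc1.C[C:4]#[C:5]c1ccoc1>>C[C:4]1=[C:5](c2ccoc2)[C:6](c2ccc(F)cc2)=[N:8][CH2:2]1`. Look at the labelled atoms. C6 carries the 4-fluorophenyl group and is triply bonded to N8, which bears a formal positive charge. N8 is joined to C2, a methylene end with a formal negative charge. The partner is `C[C:4]#[C:5]c1ccoc1`: C4 carries a methyl group, C5 carries a furan ring, and the two are joined by a triple bond. Two bonds form, C6-C5 and C2-C4, and C5-C4 is drawn as a double bond on the product side, as is C6-N8. The product `C[C:4]1=[C:5](c2ccoc2)[C:6](c2ccc(F)cc2)=[N:8][CH2:2]1` has a five-membered ring. That ring holds C2, C4, C5, C6 and N8.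

Now compare the members. The partner with the furan ring stays the same throughout, and the one thing that varies is the group on C6. Besides `[CH2-:2][N+:8]#[C:6]c1ccc(F)cc1`, there are `[CH:6]#[N+:8][CH2-:2]`, where C6 bears hydrogen, `[CH2-:2][N+:8]#[C:6]c1ccccc1`, where it bears phenyl, and `[CH2-:2][N+:8]#[C:6]C`, where it bears methyl. The varied group therefore sits directly on a reacting atom, the carbon that takes the new bond to C5. In the 4-fluorophenyl group, the fluorine stands on the ring position opposite the one joined to C6. As drawn, the members fall into three groups: phenyl and 4-fluorophenyl have a benzene ring on C6, methyl has one saturated carbon there, and hydrogen has no carbon there at all.

That leaves three things open. How high is the barrier in each member? Does the reaction energy change along with it? And what happens at the transition state itself?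

Take the barrier. What follows is electronic energy at ωB97M-V/def2-TZVP on geometries from B3LYP-D3(BJ)/def2-SVP in the gas phase wherever nothing else is named, with each barrier counted from the separated molecules. In rising order of the barrier in electronic energy above the separated molecules at ωB97M-V/def2-TZVP//B3LYP-D3(BJ)/def2-SVP in the gas phase: the 4-fluorophenyl member, 10.1 kcal/mol, and the phenyl member, 10.1 kcal/mol, and the methyl member, 10.4 kcal/mol, about the same; the hydrogen member, 12.3 kcal/mol. Across the series, the calculation finds a range of 2.2 kcal/mol between the lowest and the highest value of the barrier in electronic energy above the separated molecules at ωB97M-V/def2-TZVP//B3LYP-D3(BJ)/def2-SVP in the gas phase in the series.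

Does the reaction energy change from member to member along with the barrier? In rising order of the reaction energy in electronic energy between the separate, relaxed molecules of the two sides at ωB97M-V/def2-TZVP//B3LYP-D3(BJ)/def2-SVP in the gas phase: the methyl member, -95.2 kcal/mol; the phenyl member, -94.1 kcal/mol, and the 4-fluorophenyl member, -94.0 kcal/mol, and the hydrogen member, -93.5 kcal/mol, about the same.

Now we turn to the transition state, and for this part, bond orders are Wiberg bond orders in the IAO basis and charges are IAO charges, at B3LYP-D3(BJ)/def2-SVP. How far have the new bonds come there? The transition state is early in all four members. The two forming bonds have made 20% of their change in bond order on average at the transition state of the 4-fluorophenyl member, and the two forming bonds have made 20% of their change in bond order on average at the transition state of the hydrogen member. The two forming bonds have made 19% of their change in bond order on average at the transition state of the phenyl member, and the two forming bonds have made 19% of their change in bond order on average at the transition state of the methyl member.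

Which of the two new bonds has come further in each member? At the transition state of the 4-fluorophenyl member, C2-C4 and C6-C5 are about equally far along, and C2-C4 and C6-C5 are about equally far along at the transition state of the hydrogen member. At the transition state of the phenyl member, C2-C4 and C6-C5 are about equally far along, and C2-C4 and C6-C5 are about equally far along at the transition state of the methyl member.

How evenly do the bonds change? The structures give a synchronicity of 0.87 at the transition state of the 4-fluorophenyl member and a synchronicity of 0.92 at the transition state of the hydrogen member. Alongside these stand a synchronicity of 0.87 at the transition state of the phenyl member and a synchronicity of 0.89 at the transition state of the methyl member.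

Now the charge, at the atom that bears the varied group. What does C6 carry at the transition state in each member? The optimised structures have C6 with a charge of 0.04 e at the transition state of the 4-fluorophenyl member and C6 with a charge of -0.12 e at the transition state of the hydrogen member. Beside them stand C6 with a charge of 0.05 e at the transition state of the phenyl member and C6 with a charge of 0.07 e at the transition state of the methyl member.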